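Two bonds have to be made in `CC(=O)[C:9](C)=[N+:5]=[N-:2].CCC[C:3]#[C:4]C>>CCC[C:3]1=[C:4](C)[N:2]=[N:5][C@:9]1(C)C(C)=O`: C9-C3 and N2-C4. In `CC(=O)[C:9](C)=[N+:5]=[N-:2]`, C9 is the carbon of the diazo unit and carries a methyl group and an acetyl group; N2 is the terminal nitrogen, with the formal negative charge, and N5 stands between N2 and C9 with the formal positive charge. In `C[C:4]#[C:3]CCC`, C3 and C4 are the two carbons of the triple bond, C3 bearing the propyl group and C4 the methyl group. No bond is drawn as broken outright, but the bonds at the reacting atoms are redrawn: C9-N5 drops to a single bond, and C3-C4, triple on the left, is drawn double on the right. In `CCC[C:3]1=[C:4](C)[N:2]=[N:5][C@:9]1(C)C(C)=O` the formal charges on N5 and N2 are gone, C3, C4, N2, N5 and C9 make up a ring of five atoms, and C9 keeps its methyl and acetyl groups.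

The step drawn here, read from left to right, is a 1,3-dipolar cycloaddition of a diazo compound to an alkyne.

The saddle point and the minima on both sides were optimised at B3LYP-D3(BJ)/def2-SVP, and every other level discussed here is a single point on those geometries. At the saddle point the reacting atoms form a ring of five atoms, and the structure is s-trans: the oxygen of the non-reacting carbonyl group on C9 lies on the side of its bond to C9 away from the double bond C9-N5. How high does this saddle point stand above the separated molecules? How far does that figure differ from level to level? And what does the reaction energy come to?

What follows is electronic energy at B3LYP-D3(BJ)/def2-SVP in the gas phase, with each barrier counted from the separated molecules, wherever nothing else is named.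

The shifts come ahead of the barriers themselves, with the levels taken by name, one basis set after another within a functional and then one functional after another. For the opening level of the series, going from B3LYP-D3(BJ)/def2-SVP to M06-2X/6-31G(d)//B3LYP-D3(BJ)/def2-SVP, in electronic energy in the gas phase, raises the barrier, counted from the separated molecules, by 2.4 kcal/mol. The second level carries a different basis set, and going from B3LYP-D3(BJ)/def2-SVP to M06-2X/6-311+G(d,p)//B3LYP-D3(BJ)/def2-SVP, in electronic energy in the gas phase, raises the barrier, counted from the separated molecules, by 3.6 kcal/mol. The third level shares that basis set, and going from B3LYP-D3(BJ)/def2-SVP to ωB97X-D/6-311+G(d,p)//B3LYP-D3(BJ)/def2-SVP, in electronic energy in the gas phase, raises the barrier, counted from the separated molecules, by 4.3 kcal/mol. The last level has a name of its own in both parts, and going from B3LYP-D3(BJ)/def2-SVP to PBE0-D3(BJ)/def2-TZVP//B3LYP-D3(BJ)/def2-SVP, in electronic energy in the gas phase, raises the barrier, counted from the separated molecules, by 2.6 kcal/mol.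

Now the barriers, in the same sequence. For the approach of the two molecules, the starting value is a barrier that comes to 14.3 kcal/mol in electronic energy above the separated molecules at B3LYP-D3(BJ)/def2-SVP in the gas phase. Next stands a barrier that comes to 16.7 kcal/mol in electronic energy above the separated molecules at M06-2X/6-31G(d)//B3LYP-D3(BJ)/def2-SVP in the gas phase. Then comes a barrier that comes to 17.9 kcal/mol in electronic energy above the separated molecules at M06-2X/6-311+G(d,p)//B3LYP-D3(BJ)/def2-SVP in the gas phase. The series continues with a barrier that comes to 18.6 kcal/mol in electronic energy above the separated molecules at ωB97X-D/6-311+G(d,p)//B3LYP-D3(BJ)/def2-SVP in the gas phase. It closes with a barrier that comes to 16.9 kcal/mol in electronic energy above the separated molecules at PBE0-D3(BJ)/def2-TZVP//B3LYP-D3(BJ)/def2-SVP in the gas phase.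

The minima on the two sides also yield an energy for the whole step. The calculation assigns it a -46.5 kcal/mol reaction energy in electronic energy between the separate, relaxed molecules of the two sides at B3LYP-D3(BJ)/def2-SVP in the gas phase. Next stands a -51.9 kcal/mol reaction energy in electronic energy between the separate, relaxed molecules of the two sides at M06-2X/6-31G(d)//B3LYP-D3(BJ)/def2-SVP in the gas phase. Then comes a -47.8 kcal/mol reaction energy in electronic energy between the separate, relaxed molecules of the two sides at M06-2X/6-311+G(d,p)//B3LYP-D3(BJ)/def2-SVP in the gas phase. The series continues with a -51.1 kcal/mol reaction energy in electronic energy between the separate, relaxed molecules of the two sides at ωB97X-D/6-311+G(d,p)//B3LYP-D3(BJ)/def2-SVP in the gas phase. It closes with a -50.0 kcal/mol reaction energy in electronic energy between the separate, relaxed molecules of the two sides at PBE0-D3(BJ)/def2-TZVP//B3LYP-D3(BJ)/def2-SVP in the gas phase.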